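`Cl[C:3]#[N+:6][N-:8]c1ccccc1.COC(OC)[C:9]#[CH:4]>>COC(OC)[c:9]1[n:8](-c2ccccc2)[n:6][c:3](Cl)[cH:4]1`

`Cl[C:3]#[N+:6][N-:8]c1ccccc1.Fc1ccccc1[C:9]#[CH:4]>>Fc1ccccc1-[c:9]1[n:8](-c2ccccc2)[n:6][c:3](Cl)[cH:4]1`

One class holds both reactions shown: taken from left to right as drawn, either one is a 1,3-dipolar cycloaddition of a nitrile imine to an alkyne.

The two reactions differ in one place: C9 carries a dimethoxymethyl group in the dimethoxymethyl member and a 2-fluorophenyl ring in the 2-fluorophenyl member. The left-hand side of each member holds two molecules. One is common to both: a chain of chlorine, C3, N6 and N8, with a triple bond between C3 and N6, a positive formal charge on N6, a negative formal charge on N8, and a phenyl ring on N8. The other is a terminal alkyne, with a triple bond between C4 and C9, a hydrogen on C4 and the varied group on C9. The right-hand side of each member is one molecule, built on a five-membered ring of C3, C4, C9, N8 and N6, with no formal charges. In both members two bonds form: C3-C4 and N8-C9. C3-N6 and C4-C9, each drawn triple on the left-hand side, are ring bonds on the right-hand side. The varied group sits directly on C9, an atom whose bonds change, on both sides of each reaction. In the dimethoxymethyl member it is joined through a carbon that bears two methoxy groups and a hydrogen. In the 2-fluorophenyl member it is joined through a ring carbon, and the fluorine stands on the ring carbon next to that one.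

Lower means more negative or less positive, and a lower member is named only where the two differ by more than 1.0 kcal/mol; structures are not part of the comparison: reactants and products are the gas-phase ones in both media; right-hand side less left-hand side, taken between the separate, relaxed molecules of the two sides: that is either member's reaction energy; the reaction energies compared are electronic ones, from the single level B3LYP-D3(BJ)/def2-SVP.

The dimethoxymethyl member's reaction energy in the gas phase amounts to -115.6 kcal/mol, the 2-fluorophenyl member's to -112.3 kcal/mol: the dimethoxymethyl member is lower in reaction energy by 3.3 kcal/mol.

For the reaction energy in a conductor-like polarizable continuum model of acetonitrile the calculation returns -114.7 kcal/mol for the dimethoxymethyl member and -111.4 kcal/mol for the 2-fluorophenyl member; the two differ by 3.3 kcal/mol, with the dimethoxymethyl member the lower.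

The difference, the 2-fluorophenyl member's reaction energy less the dimethoxymethyl member's, is what a formal exchange would cost or give: the 2-fluorophenyl member's reaction forwards together with the dimethoxymethyl member's backwards.

The shifts from the gas phase to the conductor-like model of acetonitrile are +0.9 kcal/mol (the dimethoxymethyl member) and +0.9 kcal/mol (the 2-fluorophenyl member): the difference stays at +3.3 kcal/mol, the same to the tenth.

For this class the count runs over 114 pairs, which draw on 136 reactions: 0.6 kcal/mol is the median size of a difference's change, 1.3 kcal/mol that of a reaction energy's shift; in eight pairs out of ten the change is 1.2 kcal/mol or less; of 87 pairs with a lower member in the gas phase, that member is still the lower in the conductor-like model of acetonitrile in 80, the other one in none, and the call is too close in 7; that count includes this pair.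

Given a further pair from this class, carry the difference in the gas phase over unchanged; eight times out of ten the difference in the conductor-like model of acetonitrile lies within 1.2 kcal/mol of that; the lower member stays the lower in 80 of 87 pairs that can be ranked; one reaction energy alone shifts by 1.3 kcal/mol in the median, at least double the 0.6 kcal/mol of a difference; the accuracy of the continuum model is not what these counts test.

The rule holds exactly here: the difference is the same to the tenth at both settings; the dimethoxymethyl member stays the lower member, in the gas phase and in the conductor-like model of acetonitrile.

How often such an estimate holds was counted on some computed cases of the class; for further cases it may hold less often.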